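`CCCC(C)(C)[C:3]#[CH:6].Cl[B:9](Cl)[Cl:7]`

The bonds to make are C3-B9 and C6-Cl7, the bond to break is B9-Cl7, and the labels belong to this reaction: `CCCC(C)(C)[C:3]#[CH:6].Cl[B:9](Cl)[Cl:7]>>CCCC(C)(C)/[C:3](=[CH:6]/[Cl:7])[B:9](Cl)Cl`.

The step drawn here, read from left to right, is a haloboration of an alkyne, boron and the halogen adding to one side over four centres.

The left side holds two molecules. One is a terminal alkyne: C6 is the end carbon and carries a single hydrogen, and C3, its partner in the triple bond, carries a carbon bearing two methyl groups and a propyl chain. The other is boron trichloride, in which B9 holds three chlorines, one of them Cl7. The right side holds one molecule, an alkenyl dichloroborane. C3-C6 is a triple bond in the alkyne and a double bond in this product. Boron ends up on the inner carbon: C3 has B9, the alkyl group and the double bond. Chlorine ends up on the end carbon: Cl7 passes from B9 to C6, where it shares the carbon with the hydrogen. B9 has two chlorines and C3 as its three neighbours. Across the double bond, the drawing places B9 and Cl7 cis, and the alkyl group trans to Cl7.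

The geometries come from B3LYP-D3(BJ)/def2-SVP and stay the same at both levels; the comparison is of electronic energies in the gas phase; reaction energies are differences between the separate, relaxed molecules of the two sides. This step's reaction energy reads -19.2 kcal/mol at B3LYP-D3(BJ)/def2-SVP and -15.1 kcal/mol at B3LYP-D3(BJ)/def2-TZVP, a shift of +4.1 kcal/mol. Over 62 counted steps of this class, the shift has its median at +3.1 kcal/mol; +2.4 kcal/mol to +4.0 kcal/mol holds eight of ten; among those counted, this step lies over that span. Given a further step of the class, the estimate of the reaction energy at B3LYP-D3(BJ)/def2-TZVP is the value at B3LYP-D3(BJ)/def2-SVP plus 3.1 kcal/mol; the margin is 0.9 kcal/mol, that span's farthest reach from its median; that margin is on the change of level alone. This step by the rule: -19.2 kcal/mol plus 3.1 kcal/mol comes to -16.1 kcal/mol; at B3LYP-D3(BJ)/def2-TZVP the calculation gives -15.1 kcal/mol; 1.0 kcal/mol apart, outside the margin.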